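I start with the drawing: `Clc1ccc([N:5]=[N+:7]=[N-:9])cc1.C[C:8](CC#N)=[CH2:3]>>C[C@:8]1(CC#N)[N:5](c2ccc(Cl)cc2)[N:7]=[N:9][CH2:3]1`. N5 carries a chlorophenyl ring. N5 is bonded to N7, and N7 to the terminal N9, which carries no group at all. On the alkene, C8 carries a methyl group and a methylene with the cyano group on it. C3 is a bare methylene end.

Now the bonds. In the product N5 is joined to C8 and N9 to C3, so two bonds form: N5-C8 and N9-C3. N7 stays bonded to its two nitrogen neighbours and gains no bond to carbon. C8-C3 drops to a single bond. N5-N7 drops to a single bond. The chlorophenyl ring stays on N5, and the methyl group and the cyano-bearing methylene stay on C8. The product has a ring of five atoms: N5, N7, N9, C3 and C8.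

The step drawn here, read from left to right, is a 1,3-dipolar cycloaddition of an azide to an alkene.

At the saddle point the reacting atoms form a ring of five atoms. I take that saddle point and the minima on both sides as optimised at B3LYP-D3(BJ)/def2-SVP. Every other level I use is a single point on those geometries.

Two questions are open. How high is the barrier at the geometry's own level? How far does that number differ at each of the other levels?

I need an energy now. What follows is electronic energy at B3LYP-D3(BJ)/def2-SVP in the gas phase, with each barrier counted from the separated molecules, wherever nothing else is named.

The calculation gives a barrier of 12.2 kcal/mol at B3LYP-D3(BJ)/def2-SVP in the gas phase, in electronic energy, above the separated molecules. For the whole step, from the two reactants to the ring, I note a -25.3 kcal/mol reaction energy at B3LYP-D3(BJ)/def2-SVP in the gas phase, in electronic energy, between the separate, relaxed molecules of the two sides.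

That is my starting number. I take the other levels one functional at a time, then one basis set at a time.

What does ωB97M-V/def2-TZVP put on the barrier? It has a barrier of 18.8 kcal/mol at ωB97M-V/def2-TZVP//B3LYP-D3(BJ)/def2-SVP in the gas phase, in electronic energy, above the separated molecules. And on the reaction energy? There I find a -29.0 kcal/mol reaction energy at ωB97M-V/def2-TZVP//B3LYP-D3(BJ)/def2-SVP in the gas phase, in electronic energy, between the separate, relaxed molecules of the two sides. From B3LYP-D3(BJ)/def2-SVP to ωB97M-V/def2-TZVP//B3LYP-D3(BJ)/def2-SVP the barrier, counted from the separated molecules, rises by 6.6 kcal/mol; both barriers are in electronic energy in the gas phase.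

Next I swap the functional and keep the basis set. What stands at the saddle point now? I write down a barrier of 21.0 kcal/mol at ωB97X-D/def2-TZVP//B3LYP-D3(BJ)/def2-SVP in the gas phase, in electronic energy, above the separated molecules. The two ends of the step are separated by a -26.3 kcal/mol reaction energy at ωB97X-D/def2-TZVP//B3LYP-D3(BJ)/def2-SVP in the gas phase, in electronic energy, between the separate, relaxed molecules of the two sides. From B3LYP-D3(BJ)/def2-SVP to ωB97X-D/def2-TZVP//B3LYP-D3(BJ)/def2-SVP the barrier, counted from the separated molecules, rises by 8.8 kcal/mol; both barriers are in electronic energy in the gas phase.

Last, I keep that functional and swap the basis set. What is the barrier with this pairing? On those same geometries I find a barrier of 17.4 kcal/mol at ωB97X-D/6-311+G(d,p)//B3LYP-D3(BJ)/def2-SVP in the gas phase, in electronic energy, above the separated molecules. For the ends of the step I note a -30.3 kcal/mol reaction energy at ωB97X-D/6-311+G(d,p)//B3LYP-D3(BJ)/def2-SVP in the gas phase, in electronic energy, between the separate, relaxed molecules of the two sides. From B3LYP-D3(BJ)/def2-SVP to ωB97X-D/6-311+G(d,p)//B3LYP-D3(BJ)/def2-SVP the barrier, counted from the separated molecules, rises by 5.2 kcal/mol; both barriers are in electronic energy in the gas phase.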